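Look first at what sits around the reacting atoms of `Cc1ccc(/[CH:1]=[CH:8]/[O:9][CH2:7][CH:3]=[CH2:2])cc1`. C1 carries the para-methylphenyl ring and is double-bonded to C8. C8 is bonded to O9, and O9 to the methylene carbon C7. C7 is joined to C3, and C3 is double-bonded to the terminal carbon C2, which bears only hydrogens. What has to happen to reach `Cc1ccc([C@@H:1]([CH2:2][CH:3]=[CH2:7])[CH:8]=[O:9])cc1`? C1-C2 forms and O9-C7 breaks. C8-O9 rises to a double bond, and so does C7-C3. C1-C8 drops to a single bond, and C3-C2 does likewise. The reacting atoms form a ring of six atoms at the transition state, in a chair shape.

How high would you place the saddle point from the drawing alone? A forecaster who saw only the structures reasoned that the ring at the saddle point would carry some charge separation. It reasoned that the aryl group on C1 should stabilise the developing character at that carbon by conjugation. It also thought that conjugation with the arene would weaken the reactant double bond, so the barrier was expected to lie somewhat below that of the unsubstituted parent. The ring methyl was expected to add only a small effect, and the bare allyl part was expected to add none. For the reaction energy, the forecaster reasoned that trading a carbon-carbon double bond for a carbon-oxygen double bond should release much energy. It expected the lost conjugation of the enol ether with the arene to take a part of that back.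

Now you need a convention: unless something else is named, an energy here is an electronic energy at ωB97M-V/def2-TZVP on geometries from B3LYP-D3(BJ)/def2-SVP in the gas phase, and a barrier is counted from the reactant at its lowest located minimum. The calculation finds a barrier in electronic energy above the reactant at its lowest located minimum at ωB97M-V/def2-TZVP//B3LYP-D3(BJ)/def2-SVP in the gas phase that comes to 31.5 kcal/mol. On the height of the saddle point, the blind forecast of 26.0 kcal/mol for the barrier in electronic energy above the reactant at its lowest located minimum at ωB97M-V/def2-TZVP//B3LYP-D3(BJ)/def2-SVP in the gas phase lies 5.5 kcal/mol under the calculated value. Across the whole step you have a reaction energy of -16.6 kcal/mol in electronic energy between the separate, relaxed molecules of the two sides at ωB97M-V/def2-TZVP//B3LYP-D3(BJ)/def2-SVP in the gas phase. The blind forecast of -19.0 kcal/mol for the reaction energy in electronic energy between the separate, relaxed molecules of the two sides at ωB97M-V/def2-TZVP//B3LYP-D3(BJ)/def2-SVP in the gas phase lies 2.4 kcal/mol under the calculated value.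

Is that the only number you can quote for this saddle point? Walk through the kinds of energy. With zero-point energy, going from electronic energy to electronic energy with zero-point energy at B3LYP-D3(BJ)/def2-SVP in the gas phase lowers the barrier, counted from the reactant at its lowest located minimum, by 1.4 kcal/mol. Next, going from electronic energy to enthalpy at B3LYP-D3(BJ)/def2-SVP in the gas phase lowers the barrier, counted from the reactant at its lowest located minimum, by 1.9 kcal/mol. For the harmonic free energy, going from electronic energy to free energy (harmonic, 1 atm) at B3LYP-D3(BJ)/def2-SVP in the gas phase moves the barrier, counted from the reactant at its lowest located minimum, by 0.5 kcal/mol, which counts as about the same. What is the treatment of low modes after Grimme? Each vibration's entropy is placed between that of a harmonic oscillator and that of a free rotor, closer to the rotor the softer the vibration is, while zero-point energy and enthalpy stay harmonic. Treated that way, this step has a barrier in free energy (low modes after Grimme, 1 atm) above the reactant at its lowest located minimum at ωB97M-V/def2-TZVP//B3LYP-D3(BJ)/def2-SVP in the gas phase that comes to 31.1 kcal/mol. At the other standard state you get a barrier in free energy (low modes after Grimme, 1 M) above the reactant at its lowest located minimum at ωB97M-V/def2-TZVP//B3LYP-D3(BJ)/def2-SVP in the gas phase that comes to 31.1 kcal/mol.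

And where do you start counting? Starting at the path's own end, the computed profile shows a barrier in electronic energy above the minimum at the reactant end of the path at ωB97M-V/def2-TZVP//B3LYP-D3(BJ)/def2-SVP in the gas phase that comes to 30.0 kcal/mol.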